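The bonds to break in `N#Cc1cccc([C@@H:9]2[CH:2]=[CH:3][CH2:5][O:7][S@@:4]2=O)c1>>N#Cc1cccc(/[CH:9]=[CH:2]\[CH:3]=[CH2:5])c1.O=[S:4]=[O:7]` are C9-S4 and C5-O7. As drawn, from left to right, this step is a retro-hetero-Diels-Alder loss of sulfur dioxide from a sultine to a diene.

The reactant, `N#Cc1cccc([C@@H:9]2[CH:2]=[CH:3][CH2:5][O:7][S@@:4]2=O)c1`, is a six-membered ring in which C9, C2, C3, C5, O7 and S4 stand in that sequence, with S4 closing back onto C9. C9 is bonded to S4, to C2, to one hydrogen and to an aryl ring that has a cyano group meta to C9. C2 and C3 are joined by the one carbon-carbon double bond of the six-membered ring, and each bears one hydrogen. C5 is a methylene carbon between C3 and O7. S4 is bonded to C9 and O7 within the ring and carries a further oxygen outside it, drawn with a double bond. C9 and S4 are both drawn as stereocentres.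

Two molecules stand on the product side. One, `[CH2:5]=[CH:3]/[CH:2]=[CH:9]\c1cccc(C#N)c1`, is an open chain of the four carbons C9, C2, C3 and C5, with the aryl ring at C9 and a methylene end at C5. The other, `O=[S:4]=[O:7]`, is sulfur dioxide, made up of S4, O7 and the oxygen that S4 already carried. No pair of atoms that is unbonded in the reactant is bonded in the products; the new bonds are second bonds between atoms already joined. C9-C2 rises to a double bond, as do C3-C5 and O7-S4. C2-C3 drops to a single bond. The new C9-C2 double bond is drawn cis, with the aryl ring and C3 on the same side.

Reaction energies are differences between the separate, relaxed molecules of the two sides; the comparison is of electronic energies in the gas phase; one set of geometries, optimised at B3LYP-D3(BJ)/def2-SVP, serves both levels. For this step the calculation gives a reaction energy of 6.5 kcal/mol at B3LYP/def2-SVP and of 14.5 kcal/mol at B3LYP-D3(BJ)/def2-SVP: a shift of +8.0 kcal/mol. Among the 326 steps counted for this class, the same change of level shifts the reaction energy by +7.7 kcal/mol in the median, by +6.0 kcal/mol to +8.9 kcal/mol in eight of ten; this step is among those counted and lies inside that span. As to a further step of the class, add 7.7 kcal/mol to its reaction energy at B3LYP/def2-SVP to estimate the one at B3LYP-D3(BJ)/def2-SVP, give or take 1.7 kcal/mol, that span's farthest reach from its median; such a margin covers the move from one level to the other and says nothing of the error left at the second. On this step: 6.5 kcal/mol plus 7.7 kcal/mol gives 14.2 kcal/mol; at B3LYP-D3(BJ)/def2-SVP the calculation gives 14.5 kcal/mol, a gap of 0.3 kcal/mol, inside the margin. A basis as small as def2-SVP describes oxidised sulfur poorly. This step's reaction energy is better taken from ωB97M-V/def2-TZVP, which on the same geometries gives +8.4 kcal/mol.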